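Step as drawn: `C(C)(C)n1c(-c2ncccc2COc2c(c(OC)c[n:2]c2)C=O)ccn1.C[CH2:3][Br:9]>>c1c(COc2c[n+:2](cc(c2C=O)OC)[CH2:3]C)c(ncc1)-c1n(ncc1)C(C)C.[Br-:9]`. N2 is a ring nitrogen with a hydrogen-bearing ring carbon on each side; the next ring carbons carry the methoxy group and the ether oxygen of the side chain, and the ring carbon opposite N2 bears the aldehyde group. C3 is a methylene carbon bearing a methyl group and Br9. In the product N2 carries a formal positive charge and an ethyl group, and Br9 stands alone as bromide. N2-C3 forms and C3-Br9 breaks, in the same step.

In kind, the step is a displacement of halide from an alkyl halide by the ring nitrogen of a pyridine-type ring.

What I want pinned down for later: how high is this saddle point, and is that height one number? Which kind of energy is it quoted in, and counted from what?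

For these notes, barriers count from the separate molecules, as gas-phase electronic energy, save where noted. The origin of the energies and structures is a neural network potential named OrbMol v2.

In the calculation this step carries a barrier of 26.4 kcal/mol above the separate molecules, in electronic energy. The next kind of energy in these notes is free energy, with the low modes treated after Grimme. That treatment places each vibration's term between that of a plain oscillator and that of a free rotor, nearer the rotor the softer the vibration. Free energy (1 atm, 298 K, low modes treated after Grimme) instead of electronic energy raises the barrier counted from the separate molecules by 13.9 kcal/mol. The step now carries a barrier of 40.3 kcal/mol above the separate molecules, in free energy. The path began from a single initial conformer.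

Next question: from where is the barrier counted? Two partners give two zeros, and from the complex of both partners the electronic barrier is 4.9 kcal/mol higher than from the separated molecules. On the second count this step carries a barrier of 31.3 kcal/mol above the partners' complex, in electronic energy. With free energy on that same count, the step carries a barrier of 32.8 kcal/mol above the complex of both partners, in free energy. The potential stands in for ωB97M-V/def2-TZVPD.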